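How high is the barrier of the step `[CH:3]#[N+:1][NH-:2].CS(=O)(=O)[C:7](C)=[CH2:4]>>CS(=O)(=O)[C@:7]1(C)[NH:2][N:1]=[CH:3][CH2:4]1`, and how far does that barrier depend on what surrounds the two molecules?

Let us start with the bonds. Two bonds form: C3-C4 and N2-C7. Nothing breaks outright. C3-N1 drops to a double bond, and C4-C7 drops to a single bond.

Now look at each molecule in turn. One of them is `[CH:3]#[N+:1][NH-:2]`, a chain of three heavy atoms with N1 in the middle. C3 carries one hydrogen and is triple-bonded to N1. N1 bears a formal plus charge, while N2 carries one hydrogen and a formal minus charge. The other molecule is `CS(=O)(=O)[C:7](C)=[CH2:4]`. Its C4 is a methylene end, double-bonded to C7, and C7 bears a methyl group and a methylsulfonyl group.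

C3 and N2 are the two ends of the chain, and C4 and C7 are the two ends of the double bond. The new bonds join these ends pairwise, C3 to C4 and N2 to C7.

The product is `CS(=O)(=O)[C@:7]1(C)[NH:2][N:1]=[CH:3][CH2:4]1`, a five-membered ring of C7, N2, N1, C3 and C4. C3 and N2 each keep their hydrogen, and C4 is now a methylene group between C3 and C7. C7 ends up with four different groups: the methyl group, the methylsulfonyl group, N2 and C4. N1 and N2 carry no formal charge in the product as drawn, and N1-N2 is drawn as a single bond on both sides of the arrow.

All of this is one step, with one saddle point between the complex of the two molecules and the product. At that saddle point, the reacting atoms form a ring of five atoms.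

Energies are electronic, at B3LYP-D3(BJ)/def2-SVP; the barrier is counted from the complex of the two partners; each number in a solvent rests on single points at the gas-phase geometries and is set against the gas phase; 0.5 kcal/mol or less counts as about the same.

For this step, the calculation gives a barrier of 8.2 kcal/mol in the gas phase.

For acetonitrile, the conductor-like model lowers the barrier by 0.1 kcal/mol; SMD leaves it unchanged to the tenth of a kcal/mol: both count as about the same as in the gas phase.

For toluene, the conductor-like model leaves the barrier unchanged to the tenth of a kcal/mol; SMD lowers it by 0.1 kcal/mol: both count as about the same as in the gas phase.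

Between the two solvents in the conductor-like model the barrier differs by 0.1 kcal/mol, which counts as about the same.

The charges are IAO charges.

The labelled atoms are C3, N1 and N2 of the chain and C4 and C7 of the double bond as drawn: C3-C4 and N2-C7 form between them, C3-N1 drops to a double bond, C4-C7 drops to a single bond, and N1-N2 stays drawn as a single bond.

At the transition state the labelled atoms bear 0.18 e less charge, signs aside, than at the reactant end of the path.

In every 100 steps computed alike whose labelled atoms bear over 0.10 e less charge, signs aside, at the transition state, acetonitrile in the conductor-like model lowers the barrier in 31, raises it in 33 and leaves it about the same in 36: this step belongs to the 36 with about the same barrier; in SMD acetonitrile leaves this step's barrier about the same.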